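Can you take me through this step bond by bond: `CC(C)C/[CH:2]=[CH:6]/[CH2:4][SiH:5](C)C>>CC(C)C[C@H:2]([CH:6]=[CH2:4])[SiH:5](C)C`?

Gladly, and we begin with the bonds: Si5-C2 forms and Si5-C4 breaks. In the same step, C4-C6 rises to a double bond and C6-C2 drops to a single bond. The step drawn here, read from left to right, is a 1,3-silyl shift of an allylsilane.

Now look at what sits on those atoms. C4 and C2 are the two ends of a three-carbon chain with C6 in the middle. In the reactant, C4 carries two hydrogens besides Si5, and C2 carries one hydrogen and an isobutyl group. Si5 itself bears two methyl groups and a hydrogen, and it keeps all three in the product. So the silicon trades one carbon partner for another, and that leaves several questions open. At the saddle point, how long are the two silicon-carbon bonds? How far has each come, and where does that point lie between reactant and product?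

The bond orders are of Wiberg's kind, in the IAO basis and the charges are IAO charges, at B3LYP-D3(BJ)/def2-SVP. The silicon starts out with an Si5-C4 distance of 1.90 Å at the reactant end of the path, and it ends with an Si5-C2 distance of 1.92 Å at the product end of the path. Between these two ends, the optimised structure of the saddle point has lengths of 2.36 Å for Si5-C2 and 2.35 Å for Si5-C4 at the transition state. Its bonds to the two carbons carry a bond order of 0.25 for Si5-C2 and a bond order of 0.24 for Si5-C4. How far has each of them come? Si5-C2 has made 28% of its change in bond order, and Si5-C4 has made 75% of its change in bond order. Put as a comparison, at the transition state, Si5-C2 is less advanced than Si5-C4. What about the chain itself? Its two carbon-carbon bonds show a bond order of 1.28 for C4-C6 at the transition state and a bond order of 1.31 for C6-C2.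

Where does all this place the saddle point? On average the two forming and breaking bonds stand at 52% of their change in bond order, and the calculation gives a synchronicity of 0.55 at the transition state. The saddle point is central, and along the path the bonds change in one stage.

You may also ask how the charges shift as the silicon travels. For the silicon itself, the calculation has Si5 with a charge of 0.96 e at the reactant end of the path and Si5 with a charge of 1.05 e at the transition state. At the carbon it is heading for, we find C2 with a charge of -0.15 e at the reactant end of the path and C2 with a charge of -0.27 e at the transition state.

That leaves the energy: how high is the climb, and where does the step end? Note that what follows is electronic energy at M06-2X/def2-TZVP on geometries from B3LYP-D3(BJ)/def2-SVP in the gas phase wherever nothing else is named, with each barrier counted from the reactant at its lowest located minimum. The climb comes out as a barrier in electronic energy above the reactant at its lowest located minimum at M06-2X/def2-TZVP//B3LYP-D3(BJ)/def2-SVP in the gas phase that comes to 47.7 kcal/mol. The step ends with a 2.6 kcal/mol reaction energy in electronic energy between the separate, relaxed molecules of the two sides at M06-2X/def2-TZVP//B3LYP-D3(BJ)/def2-SVP in the gas phase.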